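`C1C[CH2:1][C@@H:5]2[C@H]1[C@@H:7]2[CH3:3]`

Three bonds have to break and one has to form. C3-H3 breaks at the methyl group, C1-H1 breaks at the ring methylene next to the three-membered ring, and C7-C5 breaks, which opens the three-membered ring. H3-H1 forms, and the two hydrogen atoms leave as `[H][H]`.

What is left behind in the carbon skeleton? In the reactant `C1C[CH2:1][C@@H:5]2[C@H]1[C@@H:7]2[CH3:3]` C3 is bonded to C7, C7 to C5 and C5 to C1. Once C7-C5 is lost, C3-C7 rises to a double bond and C1-C5 rises to a double bond. The product `C1C[CH:1]=[CH:5][C@H]1[CH:7]=[CH2:3]` is a five-membered ring with one double bond in it and a vinyl group on the ring carbon next to C5.

How are the reacting atoms arranged at the saddle point? H3, C3, C7, C5, C1 and H1 form a ring of six atoms there, closed by the contact between the two hydrogen atoms.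

From where is the climb counted, and with which geometries? The convention comes before any energy: barriers are counted from the minimum at the reactant end of the path; unless something else is named they are given in electronic energy, in the gas phase, at B3LYP-D3(BJ)/def2-SVP. The saddle point and the minima on both sides were optimised at B3LYP-D3(BJ)/def2-SVP, and every other level is a single point on those structures.

How high is the barrier at the geometry's own level? The calculation gives a barrier of 64.3 kcal/mol in electronic energy above the minimum at the reactant end of the path at B3LYP-D3(BJ)/def2-SVP in the gas phase.

What does the same method without its added correction term give? Here the calculation finds a barrier of 67.0 kcal/mol in electronic energy above the minimum at the reactant end of the path at B3LYP/def2-SVP//B3LYP-D3(BJ)/def2-SVP in the gas phase.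

And what comes out at the third level? There the calculation gives a barrier of 72.0 kcal/mol in electronic energy above the minimum at the reactant end of the path at ωB97M-V/def2-TZVP//B3LYP-D3(BJ)/def2-SVP in the gas phase.

Where does the product side lie? At the geometry's own level the calculation gives a reaction energy in electronic energy between the minima at the two ends of the path at B3LYP-D3(BJ)/def2-SVP in the gas phase that comes to 31.5 kcal/mol. The next level yields a reaction energy in electronic energy between the minima at the two ends of the path at B3LYP/def2-SVP//B3LYP-D3(BJ)/def2-SVP in the gas phase that comes to 31.2 kcal/mol. The third level yields a reaction energy in electronic energy between the minima at the two ends of the path at ωB97M-V/def2-TZVP//B3LYP-D3(BJ)/def2-SVP in the gas phase that comes to 32.1 kcal/mol.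

How much does the barrier move against the geometry's own level? According to the calculation, in electronic energy in the gas phase, the change from B3LYP-D3(BJ)/def2-SVP to B3LYP/def2-SVP//B3LYP-D3(BJ)/def2-SVP raises the barrier, counted from the minimum at the reactant end of the path, by 2.7 kcal/mol. For the third level, in electronic energy in the gas phase, the change from B3LYP-D3(BJ)/def2-SVP to ωB97M-V/def2-TZVP//B3LYP-D3(BJ)/def2-SVP raises the barrier, counted from the minimum at the reactant end of the path, by 7.7 kcal/mol.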